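`CC[c:9]1o[cH:8][cH:4][cH:6]1.FC[CH:7]=[O:2]`

C9-C7 and C8-O2 are the two bonds to be made in `CC[c:9]1o[cH:8][cH:4][cH:6]1.FC[CH:7]=[O:2]>>CC[C@@:9]12O[C@@H:8]([CH:4]=[CH:6]1)[O:2][C@H:7]2CF`, the ethyl member of the pair. C9-C6 and C4-C8 drop to single bonds, C7-O2 drops to a single bond, and C6-C4 rises to a double bond. In the product `CC[C@@:9]12[CH:6]=[CH:4][C@@H:8]([O:2][C@H:7]1CF)O2` the old five-membered ring is still there, bridged across C9 and C8 by C7 and O2.

The partner `[O:2]=[CH:7]CF` stays the same in both reactions. The one change is the group on C9: the ethyl group of `CC[c:9]1[cH:6][cH:4][cH:8]o1` is replaced by the methylthio group of `CS[c:9]1[cH:6][cH:4][cH:8]o1`. C9 is itself an atom that gains a bond, C9-C7, and the group sits directly on it. C8, the other atom that gains a bond, lies across the ring oxygen from C9. What does this exchange do to the barrier? Does the bond at C9 answer to it, or the distant bond at C8? What happens to the charge on C9, and where does the step end?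

The height of the barrier comes up for settling now, and with it the terms on which energies are told: here the level is ωB97M-V/def2-TZVP//B3LYP-D3(BJ)/def2-SVP in the gas phase, energies are told in electronic energy and a barrier is measured from the separated molecules, save where something else is named. In the calculation, from the ethyl member to the methylthio member the barrier in electronic energy above the separated molecules at ωB97M-V/def2-TZVP//B3LYP-D3(BJ)/def2-SVP in the gas phase goes up by 2.3 kcal/mol, from 20.2 kcal/mol to 22.5 kcal/mol.

What do the two transition states look like at the substituted carbon? In each member the reacting atoms form a ring of six atoms, endo. For the bonds and charges, the charges are IAO charges and the bond orders are of Wiberg's kind, in the IAO basis, at B3LYP-D3(BJ)/def2-SVP. The optimised structure of the ethyl member has 1.88 Å for C9-C7 and 1.99 Å for C8-O2 at the transition state of the ethyl member, and that of the methylthio member has 1.90 Å for C9-C7 and 1.94 Å for C8-O2 at the transition state of the methylthio member. Set side by side, the two members are about the same in the C9-C7 distance, the charge on C8, the charge on C7 and the charge on O2, all at the transition state.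

And the bond at the other end of the ring, C8-O2? In the optimised structures, C8-O2 at the transition state of the methylthio member, 1.94 Å, is shorter than that bond at the transition state of the ethyl member, 1.99 Å.

What of C9 itself, the atom that carries the group? The computed charges give the contrast: the charge on C9 at the transition state of the methylthio member, 0.06 e, is more negative than that at the transition state of the ethyl member, 0.18 e.

Where do the saddle points stand along the path? On the computed paths, the transition state is central in both members.

Where does the step end, once the bridged product has formed? For the two finished reactions, the calculation has it that the reaction energy in electronic energy between the separate, relaxed molecules of the two sides at ωB97M-V/def2-TZVP//B3LYP-D3(BJ)/def2-SVP in the gas phase for the ethyl member, -1.9 kcal/mol, and that for the methylthio member, -1.4 kcal/mol, are about the same.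

Last comes the level of the geometries, where the barrier in electronic energy above the separated molecules at B3LYP-D3(BJ)/def2-SVP in the gas phase for the ethyl member, 17.6 kcal/mol, is lower than that for the methylthio member, 19.8 kcal/mol.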